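`Br[c:4]1o[cH:9][cH:7][cH:3]1.COC(=O)[CH:5]=[CH2:6]`

Let us draw the ring of six reacting atoms on the board: C4, C3, C7 and C9 from the furan, C5 and C6 from the acrylate. The furan is `Br[c:4]1o[cH:9][cH:7][cH:3]1`, with bromine on C4 and the ring oxygen joining C4 to C9. The alkene is `COC(=O)[CH:5]=[CH2:6]`, with the ester group on C5 and a methylene end at C6. The whole change is `Br[c:4]1o[cH:9][cH:7][cH:3]1.COC(=O)[CH:5]=[CH2:6]>>COC(=O)[C@@H:5]1[C@H:9]2O[C@:4](Br)([CH:3]=[CH:7]2)[CH2:6]1`.

We read the bonds off the drawing. C4-C6 forms and C9-C5 forms. C3-C7 rises to a double bond. C4-C3 drops to a single bond, C7-C9 drops to a single bond, and C6-C5 drops to a single bond. The product `COC(=O)[C@H]1C[C@@]2(Br)C=C[C@@H]1O2` is an oxygen-bridged bicycle, and the saddle point we have located is the endo one, with the acrylate s-cis.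

Now we come to what we want on the board today. How high is the barrier of this one saddle point? From which starting point do we count it? What does each level of theory make of the same geometries, and what does a continuum solvent do to it?

We fix a convention at this point: unless something else is named, an energy here is an electronic energy at ωB97M-V/def2-TZVP on geometries from B3LYP-D3(BJ)/def2-SVP in the gas phase, and a barrier is counted from the separated molecules. With that fixed, the calculation finds a 17.0 kcal/mol barrier in electronic energy above the separated molecules at ωB97M-V/def2-TZVP//B3LYP-D3(BJ)/def2-SVP in the gas phase.

Next, the starting point of the count. The two molecules form a complex on their way to the saddle point, and from there we have a 21.7 kcal/mol barrier in electronic energy above the complex of the two partners at ωB97M-V/def2-TZVP//B3LYP-D3(BJ)/def2-SVP in the gas phase. How far apart do the two zeros lie? We write that counted from the complex of the two partners the barrier in electronic energy at B3LYP-D3(BJ)/def2-SVP in the gas phase is 6.7 kcal/mol higher than counted from the separated molecules. Keep basis-set superposition in mind: with a double-zeta basis, partners that sit close use each other's basis functions, so the complex and the saddle point both come out a few kcal/mol too low relative to the separated molecules.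

Then we keep everything on the board as it stands and change the method alone. Computed side by side, with the saddle point and the minima on both sides kept as optimised at B3LYP-D3(BJ)/def2-SVP, the barrier in electronic energy above the separated molecules in the gas phase comes to 13.4 kcal/mol at B3LYP-D3(BJ)/def2-SVP, 13.6 kcal/mol at M06-2X/6-31G(d), 10.0 kcal/mol at PBE0-D3(BJ)/def2-SVP, 19.6 kcal/mol at ωB97X-D/def2-TZVP and 17.0 kcal/mol at ωB97M-V/def2-TZVP. We take the shifts one at a time. Going from B3LYP-D3(BJ)/def2-SVP to M06-2X/6-31G(d)//B3LYP-D3(BJ)/def2-SVP, in electronic energy in the gas phase, moves the barrier, counted from the separated molecules, by 0.2 kcal/mol, which counts as about the same. Going from B3LYP-D3(BJ)/def2-SVP to PBE0-D3(BJ)/def2-SVP//B3LYP-D3(BJ)/def2-SVP, in electronic energy in the gas phase, lowers the barrier, counted from the separated molecules, by 3.4 kcal/mol. Going from B3LYP-D3(BJ)/def2-SVP to ωB97X-D/def2-TZVP//B3LYP-D3(BJ)/def2-SVP, in electronic energy in the gas phase, raises the barrier, counted from the separated molecules, by 6.2 kcal/mol.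

What does a continuum around the molecules do to the count? Going from the gas phase to a conductor-like polarizable continuum model of toluene at B3LYP-D3(BJ)/def2-SVP, in electronic energy, moves the barrier, counted from the separated molecules, by 0.0 kcal/mol, which counts as about the same. In the next line we write that going from the gas phase to the SMD (solvation model based on density) continuum model of toluene at B3LYP-D3(BJ)/def2-SVP, in electronic energy, moves the barrier, counted from the separated molecules, by 0.2 kcal/mol, which counts as about the same. Going from the gas phase to a conductor-like polarizable continuum model of acetonitrile at B3LYP-D3(BJ)/def2-SVP, in electronic energy, moves the barrier, counted from the separated molecules, by 0.1 kcal/mol, which counts as about the same. And as the closing entry on the board, going from the gas phase to the SMD (solvation model based on density) continuum model of acetonitrile at B3LYP-D3(BJ)/def2-SVP, in electronic energy, moves the barrier, counted from the separated molecules, by 0.6 kcal/mol, which counts as about the same.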